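`Cc1ccc([S@H+:8][SiH2-:7])cc1`

A new bond Si7-H8 has to be made and the bond S8-H8 has to be broken in the reaction `Cc1ccc([S@H+:8][SiH2-:7])cc1>>Cc1ccc([S:8][SiH3:7])cc1`. The step drawn here, read from left to right, is a shift of a hydrogen from sulfur to silicon in the Lewis adduct of a silylene with a single thiol molecule, the second half of the insertion into the S-H bond, computed in the gas phase. In the left-hand structure S8 carries a formal positive charge and three neighbours: a carbon of the aromatic ring, Si7 and H8. Si7 carries a formal negative charge, its link to S8 and two hydrogens of its own. In the right-hand structure both formal charges are gone. S8 has two neighbours there, the ring carbon and Si7, and Si7 has three hydrogens, the former H8 among them. A count of hydrogens on the two heavy atoms gives the same account: S8 goes from one to none, Si7 from two to three. The aromatic ring and the methyl group para to sulfur are drawn alike on both sides. H8 is the one atom that changes its partner. Si7 and S8 are neighbours in both drawings, so H8 travels from one end of that link to the other.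

Energies now enter the account, and unless the sentence names something else, read every energy as electronic energy at B3LYP-D3(BJ)/def2-SVP in the gas phase and every barrier as measured from the minimum at the reactant end of the path. The account of Si7-H8 and S8-H8 needs one further convention: bond orders are Wiberg bond orders in the IAO basis. Along the path the bonds change in one stage. The atoms to watch are H8 and its two neighbours, S8 and Si7, and the lengths to watch are Si7-H8 and S8-H8. 51% of the way along the stretch of the path in which the bonds change, the electronic energy at B3LYP-D3(BJ)/def2-SVP in the gas phase lies 12.3 kcal/mol above the minimum at the reactant end of the path; Si7-H8 measures 1.73 Å (bond order 0.42), S8-H8 measures 1.54 Å (0.54).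

Where does the transition state lie? The transition state comes at 59% of the stretch of the path in which the bonds change. How high does it stand above the reactant end of the path? The climb comes out as a barrier of 12.5 kcal/mol in electronic energy above the minimum at the reactant end of the path at B3LYP-D3(BJ)/def2-SVP in the gas phase. Beside it stands a barrier of 17.3 kcal/mol in electronic energy above the minimum at the reactant end of the path at ωB97M-V/def2-TZVP//B3LYP-D3(BJ)/def2-SVP in the gas phase. How far have Si7-H8 and S8-H8 changed in bond order at that saddle point? The two forming and breaking bonds have made 57% of their change in bond order at the transition state, on average: by that measure (under 40% early, over 60% late) it is central; where it lies on the way, in per cent of the stretch, is another measure.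

The eye returns to H8, with Si7-H8 and S8-H8 read once more. 72% of the way along the stretch of the path in which the bonds change, the electronic energy at B3LYP-D3(BJ)/def2-SVP in the gas phase lies 11.8 kcal/mol above the minimum at the reactant end of the path; Si7-H8 measures 1.58 Å (bond order 0.67), S8-H8 measures 1.75 Å (0.30). The point at 72% of that stretch is not the path's end: its energy stands 58.0 kcal/mol above the minimum at the product end of the path. The step has a reaction energy of -46.2 kcal/mol in electronic energy between the minima at the two ends of the path at B3LYP-D3(BJ)/def2-SVP in the gas phase.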